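The bonds that have to change can be read from the drawing `CC(C)/[CH:6]=[S+:1]/[O-:9].CO[C:5](C)=[CH2:3]>>CO[C@@:5]1(C)[C@@H:6](C(C)C)[S:1][O:9][CH2:3]1`: C6-C5 forms, O9-C3 forms, C6-S1 drops to a single bond and C5-C3 drops to a single bond. As drawn, from left to right, this step is a 1,3-dipolar cycloaddition of a sulfine (a thiocarbonyl oxide) to an alkene. This sulfine has two forms, and this step starts from the one with the larger group on carbon across from the oxygen; its barrier and reaction energy count from that form alone. In the sulfine, C6 bears the isopropyl group and S1 stands between C6 and O9. In the alkene, C5 bears the methoxy and methyl groups, and C3 is the methylene end. C6 ends up bonded to C5 and O9 ends up bonded to C3, so the product ring runs through C5, C6, S1, O9 and C3 and holds five atoms. Its C5, with the methoxy and methyl groups, stands next to its C6, with the isopropyl group. The saddle point is the exo one, the reference group being the methyl on C5, and its reacting atoms form a ring of five atoms.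

How high is the climb to this saddle point? From which starting point is that height counted, and how far does the number move when the zero, the level of theory or the medium changes?

Unless something else is named, barriers are counted from the separated molecules and given in electronic energy, in the gas phase, at ωB97M-V/def2-TZVP//B3LYP-D3(BJ)/def2-SVP. This saddle point carries a barrier that comes to 29.1 kcal/mol in electronic energy above the separated molecules at ωB97M-V/def2-TZVP//B3LYP-D3(BJ)/def2-SVP in the gas phase. The same saddle point also carries a barrier that comes to 32.5 kcal/mol in electronic energy above the complex of the two partners at ωB97M-V/def2-TZVP//B3LYP-D3(BJ)/def2-SVP in the gas phase. How far apart do the two zeros lie? Counted from the complex of the two partners the barrier in electronic energy at B3LYP-D3(BJ)/def2-SVP in the gas phase is 6.3 kcal/mol higher than counted from the separated molecules. The depth of the complex is no sharp number here: in a double-zeta basis close partners borrow each other's basis functions, and that lowers both the complex and the transition state by a few kcal/mol against the separated molecules.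

The zero now returns to the separated molecules for the next comparison. The saddle point and the minima stay where the optimisation put them, and only the method that supplies the energy on those geometries changes. On the geometries optimised at B3LYP-D3(BJ)/def2-SVP, the saddle point's and those of the minima on both sides, the barrier in electronic energy above the separated molecules in the gas phase comes to 16.4 kcal/mol at B3LYP-D3(BJ)/def2-SVP, 21.9 kcal/mol at M06-2X/6-311+G(d,p), 28.7 kcal/mol at M06-2X/def2-TZVP, 25.7 kcal/mol at PBE0-D3(BJ)/def2-TZVP and 29.1 kcal/mol at ωB97M-V/def2-TZVP. Each shift can also be stated against the geometry's own level. First, in electronic energy in the gas phase, the change from B3LYP-D3(BJ)/def2-SVP to M06-2X/6-311+G(d,p)//B3LYP-D3(BJ)/def2-SVP raises the barrier, counted from the separated molecules, by 5.5 kcal/mol. Second, in electronic energy in the gas phase, the change from B3LYP-D3(BJ)/def2-SVP to M06-2X/def2-TZVP//B3LYP-D3(BJ)/def2-SVP raises the barrier, counted from the separated molecules, by 12.3 kcal/mol. Third, in electronic energy in the gas phase, the change from B3LYP-D3(BJ)/def2-SVP to PBE0-D3(BJ)/def2-TZVP//B3LYP-D3(BJ)/def2-SVP raises the barrier, counted from the separated molecules, by 9.3 kcal/mol.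

Last comes the medium, with the geometry's own level held. at B3LYP-D3(BJ)/def2-SVP, in electronic energy, a conductor-like polarizable continuum model of acetonitrile in place of the gas phase raises the barrier, counted from the separated molecules, by 2.6 kcal/mol, and at B3LYP-D3(BJ)/def2-SVP, in electronic energy, the SMD (solvation model based on density) continuum model of acetonitrile in place of the gas phase raises the barrier, counted from the separated molecules, by 2.4 kcal/mol. Likewise, at B3LYP-D3(BJ)/def2-SVP, in electronic energy, a conductor-like polarizable continuum model of toluene in place of the gas phase raises the barrier, counted from the separated molecules, by 1.4 kcal/mol, and at B3LYP-D3(BJ)/def2-SVP, in electronic energy, the SMD (solvation model based on density) continuum model of toluene in place of the gas phase raises the barrier, counted from the separated molecules, by 1.7 kcal/mol.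

Where does the step lead, once the ring `CO[C@]1(C)COS[C@@H]1C(C)C` has closed? The step has a reaction energy of -27.8 kcal/mol in electronic energy between the minima at the two ends of the path at B3LYP-D3(BJ)/def2-SVP in the gas phase. The step shows a reaction energy of -20.9 kcal/mol in electronic energy between the minima at the two ends of the path at ωB97M-V/def2-TZVP//B3LYP-D3(BJ)/def2-SVP in the gas phase.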